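At the reactant end of the path every bond still stands as drawn on the left of this reaction: `C[C:9](=[O:6])[C@H:1](C1OCCO1)[SiH:5](C)C>>C/[C:9]([O:6][SiH:5](C)C)=[CH:1]\C1OCCO1`. The step drawn here, read from left to right, is a 1,3-shift of a silyl group from carbon to oxygen.

Take the left-hand molecule atom by atom. It is a methyl ketone. The carbonyl carbon C9 carries a methyl group and is doubly bonded to O6. Its remaining neighbour is C1. That carbon bears one hydrogen, the silicon Si5 and a dioxolane ring, attached through the ring carbon that stands between the two ring oxygens. The ring has five members, three carbons and two oxygens. Si5 bears one hydrogen and two methyl groups, which makes the migrating unit a dimethylsilyl group. With four different groups on it, C1 is a stereocentre, and the reactant is drawn as one definite hand. Si5 and O6 start out unbonded: the chain runs from Si5 through C1 and C9 to O6, with the silicon at one end and the carbonyl oxygen at the other.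

Now read across to the right-hand molecule, a silyl enol ether. One bond forms and one breaks. Si5-O6 is the new bond, and Si5-C1 breaks. In the same step C1-C9 rises to a double bond and C9-O6 drops to a single bond. The silicon thus ends up on the oxygen, and it keeps its hydrogen and both methyl groups, with O6 in the place that C1 held. O6 now links Si5 to C9. C9 still carries its methyl group and stands at one end of the new double bond. C1 stands at the other end, bearing its hydrogen and the dioxolane ring. In the product C1 has three neighbours, and the stereocentre is gone. The dioxolane ring sits next to the double bond, on C1, as it sat next to the ketone in the reactant, and none of its own bonds changes in this step.

Energies are electronic, at B3LYP-D3(BJ)/def2-SVP in the gas phase, counted from the minimum at the reactant end of the path; how far a bond has come means the share made of its change in Wiberg bond order between the path's two ends. 30.2 kcal/mol up to the saddle point, -4.7 kcal/mol from end to end of the path. The saddle point in numbers: Si5-O6 1.96 Å (bond order 0.44) and Si5-C1 2.27 Å (bond order 0.37). On the mean the two forming and breaking bonds have come 55% of their way at the saddle point; the 143 steps of its class computed alike show a median of 54%, eight of ten between 52% and 55%: this step lies at the upper edge of that span, within a point of its end. Halved at the median of their reaction energies, -8.2 kcal/mol, these steps show a median of 53% at the saddle points of the more downhill half and of 54% in the other half: within a point of each other: in this class the two halves do not part; this step is of the less downhill half. From class to class: of the 159 classes computed alike, the third whose median reaction energies are the most downhill (-108.0 kcal/mol to -34.6 kcal/mol) has its classes' saddle points at a median of 26%, the middle third 39%, the third at the uphill end (-9.5 kcal/mol to +38.3 kcal/mol) 51%; this step's class, at -8.2 kcal/mol, is of the last third; for related steps textbooks know this direction, the more downhill the earlier the saddle point, as the Hammond postulate. Eight of ten or more of the steps of this step's class keep within 2 points of its median; allow for as much on a next step of the class.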